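For the step in which `O=[CH:3][OH:8]` and `CN(C)[C:6](=[O:9])O` give `O=C=O` and `CN(C)C(O)O`, how high is the barrier at each of three levels of theory?

The bonds change in a ring of six reacting atoms at the saddle point: C3, H3, C6, O9, H8 and O8. H3 is bonded to C3 in the reactant and to C6 in the product. H8 is bonded to O8 in the reactant and to O9 in the product. So C3-H3 and O8-H8 break, while C6-H3 and O9-H8 form. C3-O8 rises to a double bond, and C3 carries two double bonds to oxygen in `O=[C:3]=[O:8]`. C6-O9 drops to a single bond, and C6 carries four single bonds in `CN(C)[CH:6](O)[OH:9]`: to the nitrogen of the dimethylamino group, to the hydroxyl oxygen, to O9 and to H3.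

The structures give the bonds and no energies. The saddle point and the minima on both sides were optimised at B3LYP-D3(BJ)/def2-SVP, and M06-2X/def2-TZVP and ωB97M-V/def2-TZVP are single points on those geometries. Which way does the barrier shift at each of these two levels, and by how much? How high does it then stand? What reaction energy belongs to each level?

Energies are given in electronic energy at B3LYP-D3(BJ)/def2-SVP in the gas phase, unless something else is named, and a barrier is counted from the separated molecules. Take the shifts before the barriers. Going from B3LYP-D3(BJ)/def2-SVP to M06-2X/def2-TZVP//B3LYP-D3(BJ)/def2-SVP, in electronic energy in the gas phase, raises the barrier, counted from the separated molecules, by 8.2 kcal/mol. Turning to the remaining level, going from B3LYP-D3(BJ)/def2-SVP to ωB97M-V/def2-TZVP//B3LYP-D3(BJ)/def2-SVP, in electronic energy in the gas phase, raises the barrier, counted from the separated molecules, by 8.5 kcal/mol.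

For the barriers themselves, on the geometries optimised at B3LYP-D3(BJ)/def2-SVP, the saddle point's and those of the minima on both sides, the barrier in electronic energy above the separated molecules in the gas phase comes to 30.7 kcal/mol at B3LYP-D3(BJ)/def2-SVP, 38.9 kcal/mol at M06-2X/def2-TZVP and 39.1 kcal/mol at ωB97M-V/def2-TZVP.

The two sides of the step can also be set against each other, with each molecule relaxed on its own. The calculation gives a reaction energy of 8.1 kcal/mol in electronic energy between the separate, relaxed molecules of the two sides at B3LYP-D3(BJ)/def2-SVP in the gas phase. Next comes a reaction energy of 4.4 kcal/mol in electronic energy between the separate, relaxed molecules of the two sides at M06-2X/def2-TZVP//B3LYP-D3(BJ)/def2-SVP in the gas phase. The remaining figure is a reaction energy of 4.8 kcal/mol in electronic energy between the separate, relaxed molecules of the two sides at ωB97M-V/def2-TZVP//B3LYP-D3(BJ)/def2-SVP in the gas phase.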